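`CC[C:1](C)=[N+:6]=[N-:3].CC(=O)OCC[C:2]#[CH:8]`

The ring in which the bonds change has five atoms at the saddle point, C1, N6, N3, C8 and C2, and the step that holds them is drawn as `CC[C:1](C)=[N+:6]=[N-:3].CC(=O)OCC[C:2]#[CH:8]>>CC[C@:1]1(C)[N:6]=[N:3][CH:8]=[C:2]1CCOC(C)=O`. What has to be known before any energy can mean anything? Which atoms are joined, to begin with. In the diazo molecule, C1 carries an ethyl and a methyl group and is bonded to N6, which is bonded to the terminal N3. In the alkyne, C2 carries the chain that ends in the ester group, and C8 is the terminal carbon with its hydrogen. The step drawn here, read from left to right, is a 1,3-dipolar cycloaddition of a diazo compound to an alkyne.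

Two bonds form: C1-C2 closes one side of the ring, and N3-C8 closes the other. C1-N6 drops to a single bond. C2-C8 is drawn triple in the alkyne and double in the product.

Three things remain open. How high is the saddle point? What separates the two sides of the step? And does the answer depend on the level? The saddle point and the minima on both sides were optimised at B3LYP-D3(BJ)/def2-SVP, and every other level is a single point on those geometries. Here the level is B3LYP-D3(BJ)/def2-SVP in the gas phase, energies are told in electronic energy and a barrier is measured from the separated molecules, save where something else is named.

So how high is it? The calculation finds a barrier of 7.5 kcal/mol at B3LYP-D3(BJ)/def2-SVP in the gas phase, in electronic energy, above the separated molecules. Between the two sides lies a -58.9 kcal/mol reaction energy at B3LYP-D3(BJ)/def2-SVP in the gas phase, in electronic energy, between the separate, relaxed molecules of the two sides.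

Does that barrier belong to the step, or to the level? The next test changes the functional and the basis set at once. This single point comes to a barrier of 10.9 kcal/mol at M06-2X/6-311+G(d,p)//B3LYP-D3(BJ)/def2-SVP in the gas phase, in electronic energy, above the separated molecules. How large is the shift against the geometry's own level? Set against B3LYP-D3(BJ)/def2-SVP, M06-2X/6-311+G(d,p)//B3LYP-D3(BJ)/def2-SVP raises the barrier, counted from the separated molecules, by 3.4 kcal/mol; both barriers are in electronic energy in the gas phase. And the two sides of the step? Here they stand apart by a -58.8 kcal/mol reaction energy at M06-2X/6-311+G(d,p)//B3LYP-D3(BJ)/def2-SVP in the gas phase, in electronic energy, between the separate, relaxed molecules of the two sides.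

What happens if the basis set stays and only the functional changes? The third level has a barrier of 7.2 kcal/mol at PBE0-D3(BJ)/def2-SVP//B3LYP-D3(BJ)/def2-SVP in the gas phase, in electronic energy, above the separated molecules. Again the shift has to be asked for. Set against B3LYP-D3(BJ)/def2-SVP, PBE0-D3(BJ)/def2-SVP//B3LYP-D3(BJ)/def2-SVP moves the barrier, counted from the separated molecules, by 0.3 kcal/mol: the two values count as about the same; both barriers are in electronic energy in the gas phase. One number is still missing, the one for the two sides at this third level. The calculation has a -67.2 kcal/mol reaction energy at PBE0-D3(BJ)/def2-SVP//B3LYP-D3(BJ)/def2-SVP in the gas phase, in electronic energy, between the separate, relaxed molecules of the two sides.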